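`[CH:6]#[N+:1][CH2-:2].c1coc([C:5]#[CH:7])c1>>c1coc([C:5]2=[CH:7][CH2:2][N:1]=[CH:6]2)c1`

`O=[N+]([O-])c1ccc([C:6]#[N+:1][CH2-:2])cc1.c1coc([C:5]#[CH:7])c1>>O=[N+]([O-])c1ccc([C:6]2=[N:1][CH2:2][CH:7]=[C:5]2c2ccco2)cc1`

The pair shown is made of two reactions of a single class: from left to right as drawn, a 1,3-dipolar cycloaddition of a nitrile ylide to an alkyne each time.

Same in both: the alkyne partner, a furan ring carrying a terminal alkyne, with C5 attached to the ring and C7 at the open end, holding its hydrogen. Same in both as well: the reacting chain of the ylide, C6 bound to N1 and N1 bound to the methylene carbon C2, with the positive formal charge on N1 and the negative one on C2. Left-hand side of each reaction: ylide and alkyne, two separate molecules. Right-hand side of each: one uncharged molecule built on a five-membered ring of C5, C7, C2, N1 and C6.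

New on the right, for both: C6-C5 and C2-C7, the two bonds that close the ring. Nothing is broken outright as drawn. C5-C7 is a triple bond on the left and a double bond on the right, and the carbon-nitrogen triple bond of the ylide is a double bond on the right.

The one changed group sits on C6. In the hydrogen member, C6 carries a hydrogen atom; in the 4-nitrophenyl member, it carries a 4-nitrophenyl group, attached through a ring carbon, with the nitro group opposite the point of attachment. On both sides, then, the group stands directly on an atom whose bonds change: the carbon end of the ylide on the left, and the ring carbon bound to C5 on the right. The nitro group stands further off, out on the phenyl ring.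

Lower means more negative or less positive, and a lower member is named only where the two differ by more than 1.0 kcal/mol; the four reaction energies are electronic energies, computed for the gas phase; structures are not part of the comparison: reactants and products are those optimised at B3LYP-D3(BJ)/def2-SVP for both levels; for both members the reaction energy is taken between the separate, relaxed molecules of the two sides, right-hand side less left-hand side.

At B3LYP-D3(BJ)/def2-SVP the reaction energy of the hydrogen member is -94.8 kcal/mol and that of the 4-nitrophenyl member -92.9 kcal/mol, so that the hydrogen member lies 1.9 kcal/mol lower.

At ωB97M-V/def2-TZVP the hydrogen member shows a reaction energy of -97.8 kcal/mol, the 4-nitrophenyl member one of -97.9 kcal/mol: too close to call, the difference being 0.1 kcal/mol.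

The difference, the 4-nitrophenyl member's reaction energy less the hydrogen member's, is what a formal exchange would cost or give: the 4-nitrophenyl member's reaction forwards together with the hydrogen member's backwards.

On going from B3LYP-D3(BJ)/def2-SVP to ωB97M-V/def2-TZVP the reaction energy of the hydrogen member shifts by -3.0 kcal/mol, the one of the 4-nitrophenyl member by -5.0 kcal/mol; the difference was +1.9 kcal/mol and becomes -0.1 kcal/mol: a change of 2.0 kcal/mol.

The count for this class covers 175 pairs built from 187 reactions: a reaction energy shifts by 2.7 kcal/mol in the median, a difference by 0.3 kcal/mol (sizes only); eight in ten differences change by 0.8 kcal/mol at most; ranking is possible at B3LYP-D3(BJ)/def2-SVP for 99 pairs: at ωB97M-V/def2-TZVP the ranking comes out the same in 86, opposite in none, too close to call in 13; this pair was itself counted.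

Given a further pair from this class, the difference at ωB97M-V/def2-TZVP can be put equal to the one at B3LYP-D3(BJ)/def2-SVP, a rule that is off by 0.8 kcal/mol or less eight times out of ten; the ranking is kept in 86 of 99 ranked pairs; single reaction energies are shifted at least twice as much, 2.7 kcal/mol against 0.3 kcal/mol in the median; whether either level is right in itself, these counts do not say.

Carried over unchanged, this pair's difference would be off by 2.0 kcal/mol, outside the 0.8 kcal/mol allowed; and a ranking is possible at B3LYP-D3(BJ)/def2-SVP (the hydrogen member lower) but not at ωB97M-V/def2-TZVP.

How often such an estimate holds was counted on some computed cases of the class; for further cases it may hold less often.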